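In `C/[N+:8]([CH2-:2])=[CH:6]/[C:9](C)=O.C[C:5]#[C:4]C(F)F>>C[N:8]1[CH2:2][C:5](C)=[C:4](C(F)F)[C@@H:6]1[C:9](C)=O` two bonds have to be made, C6-C4 and C2-C5, and no bond is drawn as broken outright. C4-C5 is drawn triple in `CC#CC(F)F` and double in `CC(=O)[C@H]1C(C(F)F)=C(C)CN1C`, and C6-N8 goes from double to single.

What does each partner bring to these bonds? In `[CH2-:2]/[N+:8](C)=[CH:6]\[C:9](C)=O` a positive charge stands on N8 and a negative charge on C2, C6 is doubly bonded to N8, and C6 carries the acetyl group through C9. The other partner has a methyl group on C5 and a difluoromethyl group on C4. C2 meets C5 and C6 meets C4, so a ring closes, and the drawn product has five ring atoms: N8, C2, C5, C4 and C6. The step drawn here, read from left to right, is a 1,3-dipolar cycloaddition of an azomethine ylide to an alkyne.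

Where does the saddle point come from? The saddle point and the minima on both sides were optimised at B3LYP-D3(BJ)/def2-SVP, in the gas phase, and every other level here is a single point on those geometries. The saddle point has the s-cis shape, with the oxygen of the carbonyl group on C6 on the same side of its bond to C6 as the double bond to N8.

How high is the barrier at each level? What follows is electronic energy at B3LYP-D3(BJ)/def2-SVP in the gas phase, with each barrier counted from the complex of the two partners, wherever nothing else is named. The optimisation level itself places the step at a barrier of 11.4 kcal/mol in electronic energy above the complex of the two partners at B3LYP-D3(BJ)/def2-SVP in the gas phase.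

The single points begin with a barrier of 12.5 kcal/mol in electronic energy above the complex of the two partners at M06-2X/def2-TZVP//B3LYP-D3(BJ)/def2-SVP in the gas phase. Next stands a barrier of 12.3 kcal/mol in electronic energy above the complex of the two partners at ωB97M-V/def2-TZVP//B3LYP-D3(BJ)/def2-SVP in the gas phase. Then comes a barrier of 13.0 kcal/mol in electronic energy above the complex of the two partners at ωB97X-D/6-311+G(d,p)//B3LYP-D3(BJ)/def2-SVP in the gas phase. The last single point gives a barrier of 12.8 kcal/mol in electronic energy above the complex of the two partners at ωB97X-D/def2-SVP//B3LYP-D3(BJ)/def2-SVP in the gas phase.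

How much energy lies between the two ends of the path? The optimisation level gives a reaction energy that comes to -57.9 kcal/mol in electronic energy between the minima at the two ends of the path at B3LYP-D3(BJ)/def2-SVP in the gas phase. The single points, in the same order, begin with a reaction energy that comes to -58.6 kcal/mol in electronic energy between the minima at the two ends of the path at M06-2X/def2-TZVP//B3LYP-D3(BJ)/def2-SVP in the gas phase. Next stands a reaction energy that comes to -63.5 kcal/mol in electronic energy between the minima at the two ends of the path at ωB97M-V/def2-TZVP//B3LYP-D3(BJ)/def2-SVP in the gas phase. Then comes a reaction energy that comes to -63.1 kcal/mol in electronic energy between the minima at the two ends of the path at ωB97X-D/6-311+G(d,p)//B3LYP-D3(BJ)/def2-SVP in the gas phase. The last single point gives a reaction energy that comes to -67.6 kcal/mol in electronic energy between the minima at the two ends of the path at ωB97X-D/def2-SVP//B3LYP-D3(BJ)/def2-SVP in the gas phase.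

How far does each barrier differ from the barrier of the optimisation level? From B3LYP-D3(BJ)/def2-SVP to M06-2X/def2-TZVP//B3LYP-D3(BJ)/def2-SVP the barrier, counted from the complex of the two partners, rises by 1.1 kcal/mol; both barriers are in electronic energy in the gas phase. For the next level, from B3LYP-D3(BJ)/def2-SVP to ωB97M-V/def2-TZVP//B3LYP-D3(BJ)/def2-SVP the barrier, counted from the complex of the two partners, moves by 0.9 kcal/mol: the two values count as about the same; both barriers are in electronic energy in the gas phase. For the third, from B3LYP-D3(BJ)/def2-SVP to ωB97X-D/6-311+G(d,p)//B3LYP-D3(BJ)/def2-SVP the barrier, counted from the complex of the two partners, rises by 1.6 kcal/mol; both barriers are in electronic energy in the gas phase. For the fourth, from B3LYP-D3(BJ)/def2-SVP to ωB97X-D/def2-SVP//B3LYP-D3(BJ)/def2-SVP the barrier, counted from the complex of the two partners, rises by 1.4 kcal/mol; both barriers are in electronic energy in the gas phase.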